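`C[C:8](C)=[S+:5][O-:9].C[C:4]#[C:2]C1OCCO1`

The ring in which the bonds change holds five atoms: C8, S5 and O9 of the sulfine, and C4 and C2 of the alkyne. The reaction as drawn, with these labels, is `C[C:8](C)=[S+:5][O-:9].C[C:4]#[C:2]C1OCCO1>>C[C:8]1(C)[S:5][O:9][C:2](C2OCCO2)=[C:4]1C`. As drawn, from left to right, this step is a 1,3-dipolar cycloaddition of a sulfine (a thiocarbonyl oxide) to an alkyne.

In `C[C:8](C)=[S+:5][O-:9]`, C8 carries two methyl groups and a double bond to S5; S5 bears the positive formal charge, and O9, bonded to S5 alone, bears the negative one. In `C[C:4]#[C:2]C1OCCO1`, C4 and C2 share the triple bond; C4 carries a methyl group and C2 a dioxolane ring. The atoms of that ring have no labels, and none of its bonds is drawn to change. Two bonds form, C8-C4 and O9-C2. C8-S5 drops to a single bond. C4-C2 is drawn as a triple bond on the left and as a double bond on the right. S5-O9 is drawn as a single bond on both sides. In `C[C:4]1=[C:2](C2OCCO2)[O:9][S:5][C:8]1(C)C`, the ring runs from C8 through S5, O9, C2 and C4 back to C8, and both formal charges are gone. The two methyl groups remain on C8, the methyl group on C4 and the dioxolane ring on C2.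

Two conventions apply to what comes next. Unless something else is named, an energy here is an electronic energy at B3LYP-D3(BJ)/def2-SVP in the gas phase, and a barrier is counted from the complex of the two partners. Likewise, charges are IAO charges and bond orders are Wiberg bond orders in the IAO basis.

The bonds to read along the path are C8-C4 and O9-C2, with the energy beside them. In the calculation, 25% into the stretch of the path in which the bonds change, the electronic energy at B3LYP-D3(BJ)/def2-SVP in the gas phase stands at 21.8 kcal/mol above the complex of the two partners; C8-C4 is 2.48 Å long (bond order 0.16), O9-C2 is 2.23 Å long (0.17).

Where does the transition state lie? The transition state lies at 39% of the stretch of the path in which the bonds change. How high does it stand? The calculation gives a barrier of 24.0 kcal/mol in electronic energy above the complex of the two partners at B3LYP-D3(BJ)/def2-SVP in the gas phase, and beside it a barrier of 30.2 kcal/mol in electronic energy above the complex of the two partners at ωB97M-V/def2-TZVP//B3LYP-D3(BJ)/def2-SVP in the gas phase. How far have the two forming bonds come at the transition state? The two forming bonds have made 30% of their change in bond order at the transition state, on average: by that measure (under 40% early, over 60% late) it is early; where it lies on the way, in per cent of the stretch, is another measure. Along the path the bonds change in one stage.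

The bonds to read at the next point are again C8-C4 and O9-C2. On the computed path, 49% into the stretch of the path in which the bonds change, the electronic energy at B3LYP-D3(BJ)/def2-SVP in the gas phase stands at 22.2 kcal/mol above the complex of the two partners; C8-C4 is 2.19 Å long (bond order 0.45), O9-C2 is 1.98 Å long (0.44).

The point at 49% of that stretch is not the path's end: its energy stands 70.5 kcal/mol above the minimum at the product end of the path. The step comes with a reaction energy of -48.3 kcal/mol in electronic energy between the minima at the two ends of the path at B3LYP-D3(BJ)/def2-SVP in the gas phase. The def2-SVP basis is too small for the bonds of oxidised sulfur. With the geometries unchanged, a better level, ωB97M-V/def2-TZVP, gives this step a reaction energy of -41.1 kcal/mol.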